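`[CH:3]#[N+:5][NH-:8].Fc1cc(F)cc([C:4]#[CH:6])c1>>Fc1cc(F)cc(-[c:4]2[cH:3][n:5][nH:8][cH:6]2)c1`

`[CH:3]#[N+:5][NH-:8].CC(C)C[C:4]#[CH:6]>>CC(C)C[c:4]1[cH:3][n:5][nH:8][cH:6]1`

Taken from left to right as drawn, each of the two reactions is a 1,3-dipolar cycloaddition of a nitrile imine to an alkyne.

Both the 3,5-difluorophenyl member and the isobutyl member start from the same nitrile imine, in which C3 is triple-bonded to N5 and N5 is singly bonded to N8; N5 bears a positive formal charge and N8, which carries a hydrogen, a negative one. The second molecule on the left-hand side of each reaction is a terminal alkyne, with the triple bond C4-C6 and a hydrogen on C6. The right-hand side of each reaction is one molecule, with a ring of five atoms in the sequence C4, C3, N5, N8, C6. It has two bonds that the left-hand side lacks, C3-C4 and N8-C6, and these close the ring. No bond drawn on the left-hand side is missing from the right-hand side. C3-N5 and C4-C6, triple on the left, are drawn double in the ring, and the two formal charges are gone. The one changed group is the substituent on C4: 3,5-difluorophenyl in the 3,5-difluorophenyl member, isobutyl in the isobutyl member. On both sides it sits directly on C4, an atom of the new bond C3-C4.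

Either member's reaction energy is a difference between the separate, relaxed molecules of the two sides: right-hand side less left-hand side; the four reaction energies are electronic energies, computed for the gas phase; structures are not part of the comparison: reactants and products are those optimised at B3LYP-D3(BJ)/def2-SVP for both levels; lower means more negative or less positive, and a lower member is named only where the two differ by more than 1.0 kcal/mol.

The 3,5-difluorophenyl member has a reaction energy of -108.4 kcal/mol at M06-2X/def2-TZVP, the isobutyl member one of -105.7 kcal/mol: a difference of 2.7 kcal/mol, and the 3,5-difluorophenyl member lies lower.

Taken at ωB97M-V/def2-TZVP, the reaction energy is -111.5 kcal/mol in the 3,5-difluorophenyl member's case and -109.0 kcal/mol in the isobutyl member's, so that the 3,5-difluorophenyl member lies 2.5 kcal/mol lower.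

The difference, the isobutyl member's reaction energy less the 3,5-difluorophenyl member's, is itself a reaction energy: that of a formal exchange, the isobutyl member's reaction run forwards and the 3,5-difluorophenyl member's run backwards.

From M06-2X/def2-TZVP to ωB97M-V/def2-TZVP, -3.1 kcal/mol is the shift of the 3,5-difluorophenyl member's reaction energy and -3.3 kcal/mol that of the isobutyl member's; the difference was +2.7 kcal/mol and becomes +2.5 kcal/mol: a change of 0.2 kcal/mol.

For this class the count runs over 190 pairs, which draw on 199 reactions: this change of level shifts a reaction energy by 4.2 kcal/mol and the difference within a pair by 0.3 kcal/mol, median sizes; in eight pairs out of ten the difference changes by at most 0.6 kcal/mol; ranking is possible at M06-2X/def2-TZVP for 137 pairs: at ωB97M-V/def2-TZVP the ranking comes out the same in 130, opposite in none, too close to call in 7; this pair was itself counted for the class.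

If a pair is a new one of this class, the difference at M06-2X/def2-TZVP serves as the estimate at ωB97M-V/def2-TZVP, to within 0.6 kcal/mol eight times out of ten; the ranking is kept in 130 of 137 ranked pairs; for a single reaction energy the median shift is 4.2 kcal/mol: at least twice a difference's 0.3 kcal/mol; the 0.6 kcal/mol reflects how the differences scatter, not how accurate either level is.

This pair: a change of 0.2 kcal/mol in the difference, within the 0.6 kcal/mol that covers eight pairs in ten; at M06-2X/def2-TZVP as at ωB97M-V/def2-TZVP, the lower reaction energy belongs to the 3,5-difluorophenyl member.

How often such an estimate holds was counted on some computed cases of the class; for further cases it may hold less often.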